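What bonds change in the step `CC(=O)[C:2]#[N+:8][S-:3].CC[C:6](C1CC1)=[O:4]>>CC[C@@:6]1(C2CC2)[S:3][N:8]=[C:2](C(C)=O)[O:4]1`, what does its transition state look like, and how high is its barrier?

C2-O4 and S3-C6 are the two bonds that have to form. No drawn bond breaks. C2-N8 is drawn triple on the left and double on the right, and O4-C6 drops to a single bond.

As drawn, from left to right, this step is a 1,3-dipolar cycloaddition of a nitrile sulfide to a carbonyl group.

Partner A is `CC(=O)[C:2]#[N+:8][S-:3]`, which bears C2, S3 and N8, and partner B is `CC[C:6](=[O:4])C1CC1`, which bears O4 and C6. C2 carries an acetyl group, whose own carbonyl is drawn alike on both sides. N8 bears the formal positive charge and S3 the formal negative one, and S3 is bonded to N8 alone. C6 carries an ethyl group and a cyclopropyl group besides O4. Each new bond joins one end of partner A to one end of the carbonyl group of partner B: C2 meets O4, and S3 meets C6. The drawn product holds a new five-membered ring of two carbons, one oxygen, one nitrogen and one sulfur.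

How long are the two new bonds at the transition state, how far has each come, which partner gives electrons, and what does it cost to bend each partner into shape?

The saddle point shows C2-O4 at 1.89 Å and S3-C6 at 2.64 Å at the transition state. The finished ring has C2-O4 at 1.37 Å at the product end of the path and S3-C6 at 1.90 Å. Now the bond orders. The charges are IAO charges and the bond orders are of Wiberg's kind, in the IAO basis, at B3LYP-D3(BJ)/def2-SVP. The transition state has a C2-O4 bond order of 0.36 at the transition state and an S3-C6 bond order of 0.31. In the same structure the reacting carbon-nitrogen and carbon-oxygen bonds show a C2-N8 bond order of 2.13 and an O4-C6 bond order of 1.46. C2-O4 has covered 35% of the way to its product bond order, and S3-C6 has covered 34% of the way to its product bond order. C2-O4 and S3-C6 are about equally far along at the transition state.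

Where between reactant and product does this structure lie? The transition state is early, and the path has a single stage.

Which partner gives electrons? Partner A has given up 0.03 e of charge at the transition state, and partner B has taken up 0.03 e of charge at the transition state. S3 carries a charge of -0.05 e on S3 at the reactant end of the path and then a charge of 0.01 e on S3 at the transition state. What do the frontier orbitals offer? The gap from the HOMO of partner A to the LUMO of partner B at B3LYP-D3(BJ)/def2-SVP, 6.1 eV, is larger than the gap from the HOMO of partner B to the LUMO of partner A at B3LYP-D3(BJ)/def2-SVP, 4.0 eV.

How high is the barrier? The level is ωB97X-D/def2-SVP//B3LYP-D3(BJ)/def2-SVP in the gas phase and the energies are given in electronic energy, unless something else is named; a barrier is counted from the separated molecules. The calculation finds a barrier in electronic energy above the separated molecules at ωB97X-D/def2-SVP//B3LYP-D3(BJ)/def2-SVP in the gas phase that comes to 7.6 kcal/mol.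

What does it cost to bend each partner into shape? The electronic distortion energy of partner A at B3LYP-D3(BJ)/def2-SVP in the gas phase, 19.4 kcal/mol, is larger than that of partner B, 8.3 kcal/mol. Against this distortion stands an electronic interaction energy of -23.5 kcal/mol between the two distorted partners at the transition state at B3LYP-D3(BJ)/def2-SVP in the gas phase.

Where does the step end? The calculation gives a reaction energy of -35.9 kcal/mol in electronic energy between the separate, relaxed molecules of the two sides at ωB97X-D/def2-SVP//B3LYP-D3(BJ)/def2-SVP in the gas phase.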